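The forecaster saw the drawn structures and was told which bonds change, and it saw no number of the calculation, neither an energy nor a distance. As drawn, the step is `N#C[C:3]1=[C:6](c2ccc(Cl)cc2)[C@H:7]2O[C@@H:1]1[CH:9]=[CH:5]2>>N#C[C:3]#[C:6]c1ccc(Cl)cc1.o1[cH:7][cH:5][cH:9][cH:1]1`. As drawn, from left to right, this step is a retro-Diels-Alder loss of an alkyne from a 7-oxanorbornadiene to a furan.

In the reactant, C3 carries the cyano group and C6 carries the chlorinated aryl ring, and a double bond joins these two carbons. C1 and C7 are the bridgehead carbons, linked to each other through the ring oxygen. C1 is also bonded to C9, C7 is also bonded to C5, and C9 and C5 share another carbon-carbon double bond. The bonds that break are C7-C6 and C1-C3. On the product side, C3-C6 is drawn as a triple bond, while C1, C9, C5 and C7 stand with the oxygen in the five-membered furan ring.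

From these structures the forecaster pictured a cyclic shift of six electrons. The forecaster reasoned that the furan and the conjugated aryl cyanoalkyne would drive the step. The forecaster judged the bicyclic ether to be a high-energy starting point. It concluded that the electronic barrier should stay below what a saturated analogue would demand.

The forecaster thought the two breaking bonds would be unequal. It reasoned that the cyano group on C3 would stabilise negative charge on that carbon as its bond loosened. The forecaster judged the chlorinated aryl ring on C6 to be a weaker substituent. It expected C1-C3 to be the longer partial bond at the transition state and C7-C6 the shorter one. Both should be stretched past a single bond and still be clearly interacting.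

The forecaster reasoned that the gain of the furan would be set against the loss of two single bonds. It expected the overall energy change to be mildly uphill or near neutral, and that balance should place the transition state centrally on the path.

The calculation takes up these questions one at a time, starting with the height of the step. Its energies rest on one convention: energies are given in electronic energy at ωB97M-V/def2-TZVP//B3LYP-D3(BJ)/def2-SVP in the gas phase, unless something else is named, and a barrier is counted from the reactant at its lowest located minimum. The saddle point on this path has a single imaginary frequency of 447i cm-1. The calculation arrives at a barrier of 39.9 kcal/mol in electronic energy above the reactant at its lowest located minimum at ωB97M-V/def2-TZVP//B3LYP-D3(BJ)/def2-SVP in the gas phase. The blind forecast of 27.0 kcal/mol for the barrier in electronic energy above the reactant at its lowest located minimum at ωB97M-V/def2-TZVP//B3LYP-D3(BJ)/def2-SVP in the gas phase lies 12.9 kcal/mol under the calculated value.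

The geometry comes next. The optimised structures give a C7-C6 distance of 1.56 Å at the reactant end of the path and a C7-C6 distance of 2.07 Å at the transition state. The forecast of 2.12 Å for C7-C6 is 0.05 Å longer than the calculated value and counts as a hit. The other breaking bond has a C1-C3 distance of 1.56 Å at the reactant end of the path and a C1-C3 distance of 2.26 Å at the transition state. The forecast of 2.28 Å for C1-C3 is 0.02 Å longer than the calculated value and counts as a hit. Set side by side, C1-C3 at the transition state, 2.26 Å, is longer than C7-C6, 2.07 Å. Along the path the bonds change in one stage.

The electronic picture of the saddle point needs a convention of its own: bond orders are Wiberg bond orders in the IAO basis and charges are IAO charges, at B3LYP-D3(BJ)/def2-SVP. Among the bonds of the emerging furan, the calculation shows a C7-C5 bond order of 1.28 at the transition state, a C9-C1 bond order of 1.32 and a C5-C9 bond order of 1.55. The two alkyne carbons are joined by a C3-C6 bond order of 2.14. The vibration that carries the molecule across the saddle point is shared out between the breaking bonds: C7-C6 makes up 59% of the stretching of the two breaking bonds in the imaginary mode, and C1-C3 makes up 41% of the stretching of the two breaking bonds in the imaginary mode. The breaking bonds themselves show a C7-C6 bond order of 0.44 at the transition state and a C1-C3 bond order of 0.32. In terms of progress, C7-C6 stands at 54% of its change in bond order, and C1-C3 stands at 66% of its change in bond order. On average the two breaking bonds stand at 60% of their change in bond order, and the calculation assigns a synchronicity of 0.90 at the transition state. The blind forecast that the transition state would be central does not hold: this is a late transition state.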